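The forecaster thought first of a chain of three nitrogens whose two ends could each reach a triple bond. The reaction as drawn is `COC(=O)[N-:1]/[N+:7](C)=[N:6]/C.FC[C:3]#[CH:9]>>COC(=O)[N:1]1[N:7](C)[N:6](C)[CH:9]=[C:3]1CF`. As drawn, from left to right, this step is a 1,3-dipolar cycloaddition of an azimine to an alkyne. Partner A is `C/[N:6]=[N+:7](\C)[N-:1]C(=O)OC`, which bears N1, N6 and N7, and partner B is `[CH:9]#[C:3]CF`, which bears C3 and C9. Read along the chain, N1 carries the ester group and a formal negative charge. N7 sits in the middle with a methyl group and a formal positive charge. N6 carries a methyl group of its own. On the alkyne, C3 bears the fluoromethyl group and C9 bears the hydrogen. Two bonds form, N6-C9 and N1-C3, and a ring of five atoms closes. In the drawn product N6-N7 drops to a single bond, and C9-C3 is drawn double.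

Before any number, what has to be known? The first thing is which end of the chain is readier to bond. The forecaster reasoned that the ester group would spread the charge of N1 into its carbonyl. It expected N6 to be the more electron-rich and more available end. It thought the fluoromethyl group would pull mildly on the alkyne by induction and would stand in the way at C3. That should leave C9 as the more open and slightly more electrophilic carbon. The forecaster concluded that N6-C9 would be the shorter of the two new bonds at the transition state, with N1-C3 the longer.

And the height of the climb? The forecaster judged azimines to be reactive dipoles high in energy. It expected the alkyne to need only mild bending, and it inferred a barrier above the complex from both points. How far along should the saddle point lie? The forecaster pictured new bonds still long against their final lengths and a triple bond only partly bent. It concluded that the transition state would be central.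

Now the calculation. Is there one saddle point between reactants and product? The optimised structure has a single imaginary frequency of 339i cm-1, and the path runs in one stage. What are the new bonds at that point? The calculation has N6-C9 measuring 2.04 Å at the transition state. The forecast of 2.15 Å for N6-C9 was 0.11 Å too long, which counts as a hit. For the other new bond the same structure has N1-C3 measuring 2.25 Å. The forecast of 2.35 Å for N1-C3 was 0.10 Å too long, which counts as a hit. To gauge those distances one needs the end point: the path closes at N6-C9 measuring 1.40 Å at the product end of the path and N1-C3 measuring 1.44 Å.

A length is one measure, and the next question needs another. The bond orders are of Wiberg's kind, in the IAO basis and the charges are IAO charges, at B3LYP-D3(BJ)/def2-SVP. The two new bonds carry an N6-C9 bond order of 0.39 at the transition state and an N1-C3 bond order of 0.27. The old bonds of the chain and the alkyne stand at an N6-N7 bond order of 1.35, a C9-C3 bond order of 2.45 and an N7-N1 bond order of 1.23. What fraction of the way is that? N6-C9 has covered 35% of the way to its product bond order, and N1-C3 has covered 27% of the way to its product bond order. The two forming bonds have made 31% of their change in bond order on average. The blind forecast that the transition state would be central does not hold: this is an early transition state.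

Which motion carries the saddle point? Of the stretching of the two forming bonds in the imaginary mode, N6-C9 makes up 72%. Does charge pass between the partners on the way up? The saddle point has a net charge of 0.01 e on partner A at the transition state and a net charge of -0.01 e on partner B at the transition state. And the orbitals? Partner A brings the HOMO of partner A at -6.5 eV at B3LYP-D3(BJ)/def2-SVP and the LUMO of partner A at -2.0 eV at B3LYP-D3(BJ)/def2-SVP. Partner B brings the HOMO of partner B at -7.8 eV at B3LYP-D3(BJ)/def2-SVP and the LUMO of partner B at 0.1 eV at B3LYP-D3(BJ)/def2-SVP. Which pairing lies closer? The gap from the HOMO of partner A to the LUMO of partner B at B3LYP-D3(BJ)/def2-SVP, 6.6 eV, is larger than the gap from the HOMO of partner B to the LUMO of partner A at B3LYP-D3(BJ)/def2-SVP, 5.8 eV.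

What remains is the cost. Now for energies: energies are given in electronic energy at ωB97M-V/def2-TZVP//B3LYP-D3(BJ)/def2-SVP in the gas phase, unless something else is named, and a barrier is counted from the complex of the two partners. What does bending the partners take, set against what they gain from each other at the saddle point? The 7.6 kcal/mol of electronic energy to distort partner A, the 10.1 kcal/mol of electronic energy to distort partner B and the electronic interaction energy of -13.6 kcal/mol between them add up to the barrier of 4.1 kcal/mol in electronic energy above the separated molecules at B3LYP-D3(BJ)/def2-SVP in the gas phase. The other question is the overall balance, and the step ends with a -50.6 kcal/mol reaction energy in electronic energy between the minima at the two ends of the path at ωB97M-V/def2-TZVP//B3LYP-D3(BJ)/def2-SVP in the gas phase. That leaves the height of the climb from the complex, and the calculation gives an 18.2 kcal/mol barrier in electronic energy above the complex of the two partners at ωB97M-V/def2-TZVP//B3LYP-D3(BJ)/def2-SVP in the gas phase. The blind forecast of 15.0 kcal/mol for the barrier in electronic energy above the complex of the two partners at ωB97M-V/def2-TZVP//B3LYP-D3(BJ)/def2-SVP in the gas phase was 3.2 kcal/mol too low.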